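`CC(C)/[CH:2]=[S+:1]/[O-:6].CC(C)(C)[C:5]#[CH:8]`

Start with the ring of atoms in which the bonds change: at the saddle point of this step, five reacting atoms, C2, S1, O6, C5 and C8, stand in a ring. Here is the reaction as drawn, and keep the labels in view: `CC(C)/[CH:2]=[S+:1]/[O-:6].CC(C)(C)[C:5]#[CH:8]>>CC(C)[C@H:2]1[S:1][O:6][C:5](C(C)(C)C)=[CH:8]1`. As drawn, from left to right, this step is a 1,3-dipolar cycloaddition of a sulfine (a thiocarbonyl oxide) to an alkyne.

What do you have on the left? Take the sulfine, `CC(C)/[CH:2]=[S+:1]/[O-:6]`. Its three reacting atoms make a chain: C2 is joined to S1 by a double bond, and S1 is joined to O6. As drawn, S1 carries a formal plus charge and O6 a formal minus charge. And what sits on the chain? C2 bears one hydrogen and an isopropyl group; S1 and O6 bear no other group.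

Now the other partner. The alkyne, `CC(C)(C)[C:5]#[CH:8]`, has a triple bond between C5 and C8. C8 is the terminal carbon and bears one hydrogen. C5 bears a tert-butyl group, so a carbon with three methyl groups stands right next to the reacting atom.

Which bonds must change to reach the product, `CC(C)[C@H:2]1[S:1][O:6][C:5](C(C)(C)C)=[CH:8]1`? You can read that off the labels. C2-C8 forms, and O6-C5 forms. So the carbon with the isopropyl group is joined to the carbon with the hydrogen, and the oxygen is joined to the carbon with the tert-butyl group. C2-S1 drops to a single bond. C8-C5 goes from a triple bond to a double bond. S1-O6 is drawn as a single bond on both sides. No bond is drawn as breaking, and the formal charges are gone from the product.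

What does each reacting atom look like on the right? C2 is now a stereocentre, bonded to S1, C8, its hydrogen and the isopropyl group. S1 has single bonds to C2 and O6. O6 links S1 to C5. C5 keeps the tert-butyl group, and C8 keeps its hydrogen. The chain of the sulfine and the two alkyne carbons are now closed into one ring.

How far a bond has come means the share that it has made of its change in Wiberg bond order between the path's two ends; energies are electronic, at B3LYP-D3(BJ)/def2-SVP, in the gas phase, counted from the complex of the two partners. 16.4 kcal/mol up to the saddle point, -60.5 kcal/mol from end to end of the path. The saddle point has C2-C8 at 2.12 Å (bond order 0.39) and O6-C5 at 2.39 Å (bond order 0.22). On the mean the two forming bonds have come 30% of their way at the saddle point; the 405 steps of its class computed alike show a median of 30%, eight of ten between 28% and 31%: this step lies at that median. Cut in two at their median reaction energy, -57.5 kcal/mol, these steps stand so: the more downhill half has its saddle points at a median of 29%, the other half at 30%: within a point of each other: in this class the two halves do not part; this step is of the more downhill half. The 87 classes computed alike, cut in three by their median reaction energies: in the most downhill third (-107.9 kcal/mol to -31.5 kcal/mol) the classes' saddle points lie at a median of 27%, in the middle third at 39%, in the third at the uphill end (-9.5 kcal/mol to +39.7 kcal/mol) at 51%; this step's class, at -57.5 kcal/mol, is of the first third; for related steps textbooks know this direction, the more downhill the earlier the saddle point, as the Hammond postulate. In this step's class the bonds have come within 2 points of the class's median in eight of ten or more of the steps: so much to allow for on a next step of the class. Oxidised sulfur needs a larger basis than def2-SVP. With the geometries unchanged, a better level, ωB97M-V/def2-TZVP, gives this step a barrier of 23.8 kcal/mol and a reaction energy of -51.2 kcal/mol. At ωB97M-V/def2-TZVP the median reaction energy for this step's class would be about -50 kcal/mol in place of -57.5 kcal/mol.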